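Start with what sits on the reacting atoms in `C[C:5]#[N+:4][O-:9].c1csc([CH:8]=[O:3])c1>>C[C:5]1=[N:4][O:9][C@H:8](c2cccs2)[O:3]1`. Partner A is `C[C:5]#[N+:4][O-:9]`, which bears N4, C5 and O9, and partner B is `[O:3]=[CH:8]c1cccs1`, which bears O3 and C8. In partner A, a methyl group sits on C5, N4 stands between C5 and O9, and O9 is the oxygen at the end of the chain. In partner B, C8 is the aldehyde carbon: it carries one hydrogen and the thiophene ring, joined through the ring carbon next to sulfur, and O3 is its carbonyl oxygen.

As drawn, from left to right, this step is a 1,3-dipolar cycloaddition of a nitrile oxide to a carbonyl group.

Two bonds form, C5-O3 and O9-C8. The product is a five-membered ring made of C5, N4, O9, C8 and O3, with the methyl group still on C5. In that ring, C8 carries the hydrogen, the thiophene ring, O3 and O9. O3-C8 drops to a single bond, and C5-N4 is drawn triple on the left and double on the right. What do the two new bonds look like at the saddle point? Which partner gives electrons? How high is the climb, and where does the step end?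

The optimised saddle point, with a single imaginary frequency of 451i cm-1, has 1.92 Å for C5-O3 and 2.16 Å for O9-C8 at the transition state. For comparison, the product has a C5-O3 distance of 1.36 Å at the product end of the path and an O9-C8 distance of 1.42 Å.

Distances between different atoms are only part of the answer. By bond order is meant the Wiberg bond order in the IAO basis, by charge the IAO charge, at B3LYP-D3(BJ)/def2-SVP. How far has each new bond come? C5-O3 has covered 32% of the way to its product bond order at the transition state, and O9-C8 has covered 30% of the way to its product bond order. At the transition state, C5-O3 and O9-C8 are about equally far along, with a synchronicity of 0.96 at the transition state. The saddle point is early: on average the two forming bonds stand at 31% of their change in bond order at the transition state. The old carbonyl link shows a bond order of 1.49 for O3-C8, and the link between nitrogen and oxygen shows a bond order of 1.31 for N4-O9. Along the path the bonds change in one stage.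

Now the electrons. Comparing the frontier orbitals of the two partners, the gap from the HOMO of partner B to the LUMO of partner A at B3LYP-D3(BJ)/def2-SVP, 7.8 eV, is larger than the gap from the HOMO of partner A to the LUMO of partner B at B3LYP-D3(BJ)/def2-SVP, 4.8 eV. The charges on the two molecules point the same way: partner A has given up 0.07 e of charge at the transition state, and partner B has taken up 0.07 e of charge at the transition state.

Next comes the cost of reaching the saddle point. The setting, unless another is named: free energy (low modes after Grimme, 1 M), ωB97M-V/def2-TZVP//B3LYP-D3(BJ)/def2-SVP, the gas phase, with a barrier measured from the separated molecules. In the calculation the climb comes out as a 24.3 kcal/mol barrier at ωB97M-V/def2-TZVP//B3LYP-D3(BJ)/def2-SVP in the gas phase, in free energy (low modes after Grimme, 1 M), above the separated molecules.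

Does a solvent change the picture? The barrier, counted from the separated molecules, rises by 2.8 kcal/mol on the way from the gas phase into the SMD (solvation model based on density) continuum model of acetonitrile, at B3LYP-D3(BJ)/def2-SVP, in electronic energy. For the second solvent, the barrier, counted from the separated molecules, rises by 2.2 kcal/mol on the way from the gas phase into the SMD (solvation model based on density) continuum model of toluene, at B3LYP-D3(BJ)/def2-SVP, in electronic energy.

Where does the step end? The calculation closes it with a -22.2 kcal/mol reaction energy at ωB97M-V/def2-TZVP//B3LYP-D3(BJ)/def2-SVP in the gas phase, in free energy (low modes after Grimme, 1 M), between the separate, relaxed molecules of the two sides.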